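I start with what is drawn. The reactant is `N#CCC(N)=O`, with labels `O=[C:1]([NH2:2])[CH2:3][C:7]#[N:5]`. C1 is a carbonyl carbon. It carries the oxygen, the amide nitrogen N2 and the methylene carbon C3. N2 holds H2. C3 is joined to C7, the carbon of the cyano group, and C7 ends in N5. The products are `C=C=N` and `N=C=O`.

Now the bonds. N5-H2 forms. N2-H2 breaks. C1-C3 breaks. I count the reacting atoms round: H2, N2, C1, C3, C7, N5. That is a ring of six atoms, so one hydrogen passes across the ring while the carbon chain is cut. Two fragments come out of one molecule.

What would one expect from the structures alone? The forecaster reasoned that the amide is a stabilised starting point and that the products give this up. It reasoned that the nitrile is traded for a cumulene that should be poorer in stability. The step should therefore be uphill, and the barrier was expected to be high. The forecaster thought that the nitrile nitrogen would accept the hydrogen only once the carbon-carbon bond had stretched and charge had drifted from the methylene carbon onto it. The carbonyl group should make that stretching easy. The forecaster concluded that the carbon-carbon bond would go before the new bond to hydrogen, and that the path would show two stages. The forecaster argued that an uphill step should have a transition state like the products, so a late one was expected.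

I need conventions before I walk the path. On the energies, what follows is electronic energy at B3LYP-D3(BJ)/def2-SVP in the gas phase wherever nothing else is named, with each barrier counted from the minimum at the reactant end of the path. On the bonds, the bond orders are of Wiberg's kind, in the IAO basis.

I begin at the reactant end and look at where H2 stands between its two nitrogens, and at the link from the carbonyl carbon to the methylene carbon. The calculation gives that at 3% of the stretch of the path in which the bonds change the electronic energy at B3LYP-D3(BJ)/def2-SVP in the gas phase is 10.7 kcal/mol above the minimum at the reactant end of the path, with N5-H2 at 1.93 Å (bond order 0.04), N2-H2 at 1.01 Å (0.86), C1-C3 at 1.69 Å (0.84).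

Next I want the top of the path. Where does it lie? In the calculation the transition state comes at 65% of the stretch of the path in which the bonds change. I look at the same three bonds there: at 65% of the stretch of the path in which the bonds change the electronic energy at B3LYP-D3(BJ)/def2-SVP in the gas phase is 54.8 kcal/mol above the minimum at the reactant end of the path, with N5-H2 at 1.20 Å (bond order 0.51), N2-H2 at 1.43 Å (0.34), C1-C3 at 2.26 Å (0.30). For the two bonds to hydrogen, N2-H2 and N5-H2 are about equally far along at the transition state. On the position of the top, the blind forecast that the transition state would be late holds: judged by how far the bond changes have come, the transition state is late.

How high is the climb? The calculation gives a barrier of 54.8 kcal/mol in electronic energy above the minimum at the reactant end of the path at B3LYP-D3(BJ)/def2-SVP in the gas phase. On the same geometry it gives a barrier of 61.8 kcal/mol in electronic energy above the minimum at the reactant end of the path at ωB97M-V/def2-TZVP//B3LYP-D3(BJ)/def2-SVP in the gas phase. On the height, the blind forecast of 52.0 kcal/mol for the barrier in electronic energy above the minimum at the reactant end of the path at B3LYP-D3(BJ)/def2-SVP in the gas phase came out 2.8 kcal/mol too low.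

Now the sequence. I take each bond at its midpoint. The calculation finds that C1-C3 is half changed at 54% of the stretch of the path in which the bonds change. For the hydrogen's old partner, N2-H2 is half changed at 61% of that stretch. For its new partner, N5-H2 is half changed at 62% of that stretch. On the sequence, the blind forecast that C1-C3 would change before N5-H2 along the path has the numbers leaning for it: they put C1-C3 ahead, though not by enough on every measure for a firm call. On the shape of the path, the forecast that the path would run in two stages does not hold: along the path the bonds change in one stage.

I finish at the product end and ask where H2 and the two fragments stand. The calculation gives that at 97% of the stretch of the path in which the bonds change the electronic energy at B3LYP-D3(BJ)/def2-SVP in the gas phase is 45.8 kcal/mol above the minimum at the reactant end of the path, with N5-H2 at 1.04 Å (bond order 0.79), N2-H2 at 1.90 Å (0.07), C1-C3 at 2.55 Å (0.08).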